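`[BH3-:3][NH3+:5].Fc1ccc([C:6](C2CC2)=[O:7])cc1`

Which bonds change in this step, between which atoms, and what margin belongs on its computed barrier? C6 is the carbonyl carbon of a ketone; it bears a cyclopropyl ring and a para-fluorophenyl ring, and its oxygen is O7. B3 and N5 are the two bonded centres of the amine borane: B3 carries three hydrogens and a formal negative charge, N5 carries three hydrogens and a formal positive charge. The reaction as drawn is `[BH3-:3][NH3+:5].Fc1ccc([C:6](C2CC2)=[O:7])cc1>>[BH2:3][NH2:5].Fc1ccc([C@H:6](C2CC2)[OH:7])cc1`. The step drawn here, read from left to right, is a transfer of two hydrogens from an amine borane to a carbonyl group. H3 is one of the hydrogens on B3, and H5 is one of the hydrogens on N5. The B3-H3 bond breaks and H3-C6 forms; H5-N5 breaks and H5-O7 forms. C6-O7 drops to a single bond. B3 and N5 end with two hydrogens each and with no formal charge. The alcohol has four different groups on C6 and is drawn as one enantiomer. Every structure stays as optimised in the gas phase; a solvent model changes the energy alone; the zero of every barrier is the separated molecules; all barriers rest on electronic energies from B3LYP-D3(BJ)/def2-SVP. For this step a barrier of 3.7 kcal/mol in the gas phase stands beside one of 9.1 kcal/mol in a conductor-like polarizable continuum model of toluene: a change of +5.4 kcal/mol. In the class as counted, 62 steps, the shifts centre on a median of +5.3 kcal/mol, with eight of ten inside +4.6 kcal/mol to +5.9 kcal/mol; this step, itself counted, lies within that span. Should a further step of the class come up, the class's rule gives that step's barrier in the conductor-like model of toluene as the one in the gas phase plus 5.3 kcal/mol, plus or minus 0.7 kcal/mol, the farthest that the span runs from its median; the margin is on the shift alone, not on how true the continuum model is. Carried out on this step, the rule gives 3.7 kcal/mol plus 5.3 kcal/mol, that is 9.0 kcal/mol, while the conductor-like model of toluene gives 9.1 kcal/mol; the gap, 0.1 kcal/mol, lies inside the margin; with nothing added the gap would be 5.4 kcal/mol.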